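On the left of `CC(=O)c1ccc[c:4]([N:3]=[N+:1]=[N-:7])[n:6]1>>CC(=O)c1ccc[c:4]2[n:3][n:1][n:7][n:6]12`, C4 is a ring carbon of a pyridine and carries the azide group, a chain that runs from N3 through N1 to N7. The formal charges are drawn as positive on N1 and negative on the terminal N7. Right beside C4 in the ring stands the ring nitrogen N6, which bears no substituent. On the other side of N6, the neighbouring ring carbon carries the acetyl group, and that group stays in its place across the arrow.

On the right, the open end of the chain has reached the ring nitrogen: N6-N7 is the new bond. The product as drawn holds a five-membered ring fused to the six-membered ring, and it carries no formal charges. As drawn, from left to right, this step is an azide-tetrazole ring closure.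

How high is the saddle point between these two structures? Unless something else is named, an energy here is an electronic energy at ωB97M-V/def2-TZVP on geometries from B3LYP-D3(BJ)/def2-SVP in the gas phase, and a barrier is counted from the reactant at its lowest located minimum. For this step the calculation arrives at a barrier in electronic energy above the reactant at its lowest located minimum at ωB97M-V/def2-TZVP//B3LYP-D3(BJ)/def2-SVP in the gas phase that comes to 20.7 kcal/mol.

From where can that height be counted? A single molecule enters the step, so the count starts from that molecule. The minimum at the reactant end of the path is a starting point of its own, and the path has a barrier in electronic energy above the minimum at the reactant end of the path at ωB97M-V/def2-TZVP//B3LYP-D3(BJ)/def2-SVP in the gas phase that comes to 20.7 kcal/mol.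

What does the same saddle point give at other levels of theory? On the geometries optimised at B3LYP-D3(BJ)/def2-SVP, the saddle point's and those of the minima on both sides, the barrier in electronic energy above the reactant at its lowest located minimum in the gas phase comes to 21.3 kcal/mol at B3LYP-D3(BJ)/def2-SVP, 18.2 kcal/mol at B3LYP-D3(BJ)/6-31G(d), 22.8 kcal/mol at M06-2X/6-311+G(d,p) and 20.7 kcal/mol at ωB97M-V/def2-TZVP.

What does each change amount to, counted from the level of the geometries? In electronic energy in the gas phase, the change from B3LYP-D3(BJ)/def2-SVP to B3LYP-D3(BJ)/6-31G(d)//B3LYP-D3(BJ)/def2-SVP lowers the barrier, counted from the reactant at its lowest located minimum, by 3.1 kcal/mol. In electronic energy in the gas phase, the change from B3LYP-D3(BJ)/def2-SVP to M06-2X/6-311+G(d,p)//B3LYP-D3(BJ)/def2-SVP raises the barrier, counted from the reactant at its lowest located minimum, by 1.5 kcal/mol.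

And once a continuum surrounds the molecule? The first solvent comes in two models. Going from the gas phase to a conductor-like polarizable continuum model of acetonitrile at B3LYP-D3(BJ)/def2-SVP, in electronic energy, lowers the barrier, counted from the reactant at its lowest located minimum, by 1.1 kcal/mol. Going from the gas phase to the SMD (solvation model based on density) continuum model of acetonitrile at B3LYP-D3(BJ)/def2-SVP, in electronic energy, lowers the barrier, counted from the reactant at its lowest located minimum, by 2.1 kcal/mol. The second solvent also comes in two models. Going from the gas phase to a conductor-like polarizable continuum model of toluene at B3LYP-D3(BJ)/def2-SVP, in electronic energy, moves the barrier, counted from the reactant at its lowest located minimum, by 0.6 kcal/mol, which counts as about the same. Going from the gas phase to the SMD (solvation model based on density) continuum model of toluene at B3LYP-D3(BJ)/def2-SVP, in electronic energy, lowers the barrier, counted from the reactant at its lowest located minimum, by 1.3 kcal/mol.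

Where does the step lead? The step has a 4.2 kcal/mol reaction energy in electronic energy between the minima at the two ends of the path at B3LYP-D3(BJ)/def2-SVP in the gas phase. It also shows a -0.5 kcal/mol reaction energy in electronic energy between the minima at the two ends of the path at ωB97M-V/def2-TZVP//B3LYP-D3(BJ)/def2-SVP in the gas phase.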